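The forecaster could see the drawn structures, the list of bonds that change and what was asked; no calculated number was in view. The reactant is `C1[C@@H]2[C@H]1[O:3][CH2:6]2`. In it C6 carries the two hydrogens H6a and H6b and is bonded to the ring oxygen O3. On the product side stand `C1[C@@H]2[C@H]1[O+:3]=[C-:6]2` and `[H][H]`. Between the two drawings C6-H6b breaks, C6-H6a breaks, and H6b-H6a forms. C6-O3, drawn single in the reactant, rises to a double bond in the product as drawn, with a formal negative charge on C6 and a formal positive charge on O3. The reacting atoms C6, H6a and H6b make up a ring of three atoms at the transition state.

The forecaster reasoned that C6 would be left as a carbene carbon next to oxygen. It reasoned that donation from the oxygen lone pair would make this fragment tolerable. The forecaster judged the surroundings of C6 to be unhelpful, because C6 belongs to a small ring fused to another small ring. It thought that double-bond character inside that ring would cost energy, and that no further heteroatom or conjugation would help. The barrier was therefore expected to lie somewhat above that of an ordinary ether giving up hydrogen from the carbon next to oxygen. The forecaster argued that the product should lie a long distance above the reactant in energy, and that the barrier should exceed the reaction energy by a small margin only. The transition state was therefore expected to be late. The forecaster pictured the two bonds from carbon to hydrogen as unevenly lengthened, with C6-H6a expected to be clearly stretched. The contact H6b-H6a was expected to stand close to its final length.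

Bond orders (Wiberg, IAO basis) and IAO charges are ours, at B3LYP-D3(BJ)/def2-SVP on the geometries of the data set of Grambow, Pattanaik and Green, as is any energy named at that level. The saddle point and the energies at B97-D3/def2-mSVP are that set's own: electronic energies with zero-point energy in the gas phase, each side as the set optimised it, the molecules of a side together as one complex. The set checked that the motion of the imaginary mode fits the bonds that change, and it reports no path followed down from the saddle point.

The geometry comes before the energies. In the reactant the two bonds from C6 to hydrogen are alike, with C6-H6b at 1.10 Å in the reactant and C6-H6a at 1.10 Å. The optimised saddle point has H6b-H6a at 1.04 Å at the transition state, against H6b-H6a at 0.75 Å in the products' complex. For this contact, the blind forecast of 0.95 Å for H6b-H6a at the transition state came out 0.09 Å too short, which counts as a hit. The two breaking bonds are unlike there: C6-H6b at the transition state, 1.86 Å, is longer than C6-H6a, 1.20 Å. On the bond to H6a: the blind forecast of 1.50 Å for C6-H6a at the transition state came out 0.30 Å too long. The bond orders give the same two bonds as follows: the bond order of C6-H6a at the transition state, 0.65, is larger than that of C6-H6b, 0.55. The bond to oxygen shows a C6-O3 bond order of 1.14 at the transition state. As shares of change, H6b-H6a stands at 30% of its change in bond order, and C6-H6b stands at 43% of its change in bond order. For the remaining bond, C6-H6a stands at 32% of its change in bond order. On average the three forming and breaking bonds stand at 35% of their change in bond order. The blind forecast that the transition state would be late does not hold: this is an early transition state.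

Now the energies. The calculation finds a reaction energy that comes to 64.2 kcal/mol. For the back reaction there is a 13.4 kcal/mol reverse barrier above the products' complex. The forward climb comes out as a barrier of 77.6 kcal/mol above the reactant. Against this value, the blind forecast of 88.0 kcal/mol for the barrier came out 10.4 kcal/mol too high.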